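`C[C:6](O)=[O:4].O[C:1]#[C:3]O`

Two bonds have to be made here: C6-C1 forms, and O4-C3 forms. Nothing is broken outright. C6-O4 is drawn double in the acid and drops to a single bond in the product; C3-C1 is drawn triple in the alkyne and drops to a double bond. That is all the drawn structures demand, and a sceptic takes nothing further on trust.

The partners are `C[C:6](O)=[O:4]` and `O[C:1]#[C:3]O`, and the product is `C[C:6]1(O)[O:4][C:3](O)=[C:1]1O`. C6 is the carbonyl carbon of the acid; it carries a methyl group, a hydroxyl group and the doubly bonded O4. C1 and C3 are the two alkyne carbons, each with a hydroxyl group of its own. In the product the four labelled atoms make up a ring of four, so the reacting atoms at the saddle point form a ring of four as well.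

What has to be known? How high is the barrier? Where on the path does the transition state lie? Do the two new bonds grow side by side, or does one wait for the other? None of this can be read off a drawing.

To speak of how much of a bond exists, a measure is needed: the bond orders are of Wiberg's kind, in the IAO basis and the charges are IAO charges. To speak of heights, a convention is needed: energies are given in electronic energy at B3LYP-D3(BJ)/def2-SVP in the gas phase, unless something else is named, and a barrier is counted from the complex of the two partners.

Begin at the reactant end, and look at the two gaps that must close, the one between the two carbons and the one between oxygen and carbon. The calculation finds that at 1% of the stretch of the path in which the bonds change the electronic energy at B3LYP-D3(BJ)/def2-SVP in the gas phase is 17.7 kcal/mol above the complex of the two partners, with C6-C1 at 2.30 Å (bond order 0.08), O4-C3 at 2.66 Å (0.02).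

The next thing to ask is where the top is. According to the calculation, the transition state comes at 44% of the stretch of the path in which the bonds change. At that place the same two gaps are the ones to inspect, each with its bond order beside its length. The calculation finds that at 44% of the stretch of the path in which the bonds change the electronic energy at B3LYP-D3(BJ)/def2-SVP in the gas phase is 51.0 kcal/mol above the complex of the two partners, with C6-C1 at 1.67 Å (bond order 0.65), O4-C3 at 2.26 Å (0.13).

How high is that, stated as a barrier? The calculation gives a barrier of 51.0 kcal/mol in electronic energy above the complex of the two partners at B3LYP-D3(BJ)/def2-SVP in the gas phase. A sceptic asks for a second opinion on the same geometry, and that gives a barrier of 49.2 kcal/mol in electronic energy above the complex of the two partners at ωB97M-V/def2-TZVP//B3LYP-D3(BJ)/def2-SVP in the gas phase.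

There remains the question of sequence. Is there any stop on the way? By the calculation, the path has a single stage. And which of the two new bonds waits? The calculation finds that along the path O4-C3 lags behind C6-C1.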